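`C[N:4]=[N+:2]=[N-:8].CC(C)(C)C[C:7]#[CH:3]`

Bonds to make: N4-C7 and N8-C3, in `C[N:4]=[N+:2]=[N-:8].CC(C)(C)C[C:7]#[CH:3]>>CC(C)(C)C[c:7]1[n:4](C)[n:2][n:8][cH:3]1`. No atom is lost from either molecule. The azide brings its three nitrogens in a row, N4, N2 and N8, and the alkyne brings C7 and C3, joined by a triple bond. N4 carries the methyl group, C7 carries the alkyl chain ending in a tert-butyl group, and C3 carries its hydrogen. Closing N4-C7 and N8-C3 ties both ends of the nitrogen chain to the two alkyne carbons, so the product holds a five-membered ring made of exactly these atoms. In that ring, the carbon with the alkyl chain is the neighbour of the nitrogen with the methyl group.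

As drawn, from left to right, this step is a 1,3-dipolar cycloaddition of an azide to an alkyne.

Geometry next. The saddle point and the minima on both sides were optimised at B3LYP-D3(BJ)/def2-SVP, and every other level in these notes is a single point on those geometries. At the saddle point the reacting atoms form a ring of five atoms.

So, the open questions. Which way, and by how much, does each other level shift the barrier away from the value at the geometry's own level? How high is the barrier at each level? And what does the reaction energy come to at each of them?

Unless something else is named, an energy here is an electronic energy at B3LYP-D3(BJ)/def2-SVP in the gas phase and a barrier is counted from the separated molecules.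

Note to self: shifts before absolute values. Basis set first, with the functional untouched: going from B3LYP-D3(BJ)/def2-SVP to B3LYP-D3(BJ)/6-31G(d)//B3LYP-D3(BJ)/def2-SVP, in electronic energy in the gas phase, lowers the barrier, counted from the separated molecules, by 1.1 kcal/mol. Next, a change of functional on the original basis set: going from B3LYP-D3(BJ)/def2-SVP to PBE0-D3(BJ)/def2-SVP//B3LYP-D3(BJ)/def2-SVP, in electronic energy in the gas phase, moves the barrier, counted from the separated molecules, by 0.2 kcal/mol: the two values count as about the same. Then a level that differs in both functional and basis set: going from B3LYP-D3(BJ)/def2-SVP to M06-2X/6-31G(d)//B3LYP-D3(BJ)/def2-SVP, in electronic energy in the gas phase, raises the barrier, counted from the separated molecules, by 3.8 kcal/mol.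

Now the barriers themselves, in that order. The starting point for all of these shifts is a barrier that comes to 14.6 kcal/mol above the separated molecules, in electronic energy at B3LYP-D3(BJ)/def2-SVP in the gas phase. The first single point comes out with a barrier that comes to 13.5 kcal/mol above the separated molecules, in electronic energy at B3LYP-D3(BJ)/6-31G(d)//B3LYP-D3(BJ)/def2-SVP in the gas phase. The second returns a barrier that comes to 14.4 kcal/mol above the separated molecules, in electronic energy at PBE0-D3(BJ)/def2-SVP//B3LYP-D3(BJ)/def2-SVP in the gas phase. The third gives the saddle point a barrier that comes to 18.4 kcal/mol above the separated molecules, in electronic energy at M06-2X/6-31G(d)//B3LYP-D3(BJ)/def2-SVP in the gas phase.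

Last, the two ends of the path, `CN=[N+]=[N-]` and `C#CCC(C)(C)C` on one side and `Cn1nncc1CC(C)(C)C` on the other. The geometry's own level assigns them a reaction energy that comes to -74.7 kcal/mol between the separate, relaxed molecules of the two sides, in electronic energy at B3LYP-D3(BJ)/def2-SVP in the gas phase. The first single point has a reaction energy that comes to -76.1 kcal/mol between the separate, relaxed molecules of the two sides, in electronic energy at B3LYP-D3(BJ)/6-31G(d)//B3LYP-D3(BJ)/def2-SVP in the gas phase. The second comes out with a reaction energy that comes to -84.1 kcal/mol between the separate, relaxed molecules of the two sides, in electronic energy at PBE0-D3(BJ)/def2-SVP//B3LYP-D3(BJ)/def2-SVP in the gas phase. The third returns a reaction energy that comes to -80.1 kcal/mol between the separate, relaxed molecules of the two sides, in electronic energy at M06-2X/6-31G(d)//B3LYP-D3(BJ)/def2-SVP in the gas phase. Outside that comparison, ωB97M-V/def2-TZVP, which benchmarks usually find more accurate, gives this step a barrier of 20.3 kcal/mol and a reaction energy of -74.7 kcal/mol on the same geometries.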